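In the step `[CH:7]#[N+:8][NH-:9].C[Si](C)(C)C[C:3]#[CH:2]>>C[Si](C)(C)C[c:3]1[nH:9][n:8][cH:7][cH:2]1`, the two reacting carbons of the alkyne `[CH:2]#[C:3]C[Si](C)(C)C` carry different groups as drawn: C3 bears a trimethylsilylmethyl group, a methylene carbon joined to a silicon atom with three methyl groups, and C2 bears a hydrogen. The step drawn here, read from left to right, is a 1,3-dipolar cycloaddition of a nitrile imine to an alkyne. The nitrile imine `[CH:7]#[N+:8][NH-:9]` is a chain of three atoms, with C7 triply bonded to N8 and N8 singly bonded to N9. C7 and N9 each bear a hydrogen; N8 has a formal positive charge and N9 a formal negative one. The product is a pyrazole, a five-membered ring of three carbons and two adjacent nitrogens, uncharged as drawn. Two bonds are new on the product side: C7-C2 forms between the two hydrogen-bearing carbons of the reactants, and N9-C3 forms between the nitrogen and the alkyne carbon that carries the substituent. The trimethylsilylmethyl group stands on the ring carbon bonded to N9, the ring nitrogen with a hydrogen. Gone from the drawing are the triple bonds C2-C3 and C7-N8: each pair of atoms is joined by a ring bond in the product. The energies are electronic, in the gas phase; by reaction energy is meant the difference between the separate, relaxed molecules of the two sides; both levels are run on one set of geometries, from B3LYP-D3(BJ)/def2-SVP. At B3LYP-D3(BJ)/def2-SVP this step's reaction energy is -109.6 kcal/mol; at B3LYP-D3(BJ)/def2-TZVP it is -101.5 kcal/mol; that is a shift of +8.1 kcal/mol. Among the 384 steps counted for this class, the median shift is +8.7 kcal/mol, with eight of ten between +7.9 kcal/mol and +10.2 kcal/mol; among those counted, this step lies inside that span. As to a further step of the class, its reaction energy at B3LYP-D3(BJ)/def2-SVP plus 8.7 kcal/mol stands for the one at B3LYP-D3(BJ)/def2-TZVP, give or take 1.5 kcal/mol, as far as that span reaches from the median; that margin is on the change of level alone. For this step the rule yields -109.6 kcal/mol plus 8.7 kcal/mol, that is -100.9 kcal/mol, where B3LYP-D3(BJ)/def2-TZVP gives -101.5 kcal/mol, 0.6 kcal/mol away, inside the margin.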